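`C[CH2:1][OH:6].Fc1cc(F)cc([N:5]=[CH2:2])c1>>C[CH:1]=[O:6].Fc1cc(F)cc([NH:5][CH3:2])c1`

`C[CH2:1][OH:6].CC(C)[N:5]=[CH2:2]>>C[CH:1]=[O:6].CC(C)[NH:5][CH3:2]`

The pair shown is made of two reactions of a single class: from left to right as drawn, an uncatalysed transfer of two hydrogens from an alcohol to an imine each time.

In both reactions ethanol stands on the left-hand side and acetaldehyde on the right-hand side. The partner of ethanol on the left is an imine with a methylene end, C2, double-bonded to the nitrogen N5; the partner of acetaldehyde on the right is a secondary amine, in which C2 has become a methyl group on N5. Two bonds stand on the right-hand side that are absent on the left, the same in both members: H1-C2 and H6-N5. Two bonds of ethanol are gone: H1-C1 and O6-H6. C1-O6 rises to a double bond, which gives the aldehyde, and C2-N5 drops to a single bond. The one group that is changed sits on N5: the 3,5-difluorophenyl member carries a 3,5-difluorophenyl ring there, the isopropyl member an isopropyl group. On each side of each reaction that group is attached directly to N5, an atom whose bonds change. In the 3,5-difluorophenyl member a ring carbon makes the link to N5, and the two fluorines stand meta to that carbon, further off. In the isopropyl member the central carbon of the group makes the link, and the group's two methyl groups stand on that carbon.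

Reactants and products keep their gas-phase structures, and the solvent model is applied to these in a single-point calculation; lower means more negative or less positive, and a lower member is named only where the two differ by more than 1.0 kcal/mol; one definition serves both members: right-hand side less left-hand side, taken between the separate, relaxed molecules of the two sides; neither the kind of energy nor the level changes: each number is an electronic reaction energy at B3LYP-D3(BJ)/def2-SVP.

In the gas phase, -16.4 kcal/mol is computed as the reaction energy of the 3,5-difluorophenyl member, -9.2 kcal/mol as that of the isopropyl member: the 3,5-difluorophenyl member is lower in reaction energy by 7.2 kcal/mol.

The 3,5-difluorophenyl member has a reaction energy of -16.9 kcal/mol in a conductor-like polarizable continuum model of toluene, the isopropyl member one of -9.0 kcal/mol; the two differ by 7.9 kcal/mol, with the 3,5-difluorophenyl member the lower.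

The isopropyl member's reaction energy less the 3,5-difluorophenyl member's equals the energy of an exchange on paper, in which the isopropyl member's reaction runs forwards and the 3,5-difluorophenyl member's backwards.

Between the gas phase and the conductor-like model of toluene the shifts in reaction energy are -0.5 kcal/mol for the 3,5-difluorophenyl member, +0.2 kcal/mol for the isopropyl member; the difference reads +7.2 kcal/mol in the gas phase and +7.9 kcal/mol in the conductor-like model of toluene and so changes by 0.7 kcal/mol.

For 133 pairs from 123 reactions of the class, signs aside, the median is 0.3 kcal/mol for a reaction energy's shift and 0.3 kcal/mol for a difference's change, and 0.5 kcal/mol bounds the change in eight pairs out of ten; 91 pairs can be ranked in the gas phase, and in the conductor-like model of toluene the ranking is unchanged in 91, reversed in none and lost, as too close, in none; this pair was itself counted.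

Given a further pair from this class, carry the difference in the gas phase over unchanged; eight times out of ten the difference in the conductor-like model of toluene lies within 0.5 kcal/mol of that; in 91 of the 91 ranked pairs the lower member stays the same; in this class one reaction energy alone shifts no more than a difference changes: 0.3 kcal/mol against 0.3 kcal/mol in the median; agreement between the two settings is counted; the accuracy of the continuum model is a separate matter.

Held against that rule, this pair's difference changes by 0.7 kcal/mol, outside the rule's 0.5 kcal/mol; the 3,5-difluorophenyl member stays the lower member, in the gas phase and in the conductor-like model of toluene.

How often such an estimate holds was counted on some computed cases of the class; for further cases it may hold less often.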